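The question is which atoms of the two molecules become bonded in the reaction `O=c1o[c:2](-c2ccccc2)[cH:7][cH:3][cH:6]1.Cl[C:4]#[CH:9]>>O=C1O[C@@:2]2(c3ccccc3)[CH:7]=[CH:3][C@@H:6]1[CH:9]=[C:4]2Cl`, and what each reacting atom bears in the product.

In the pyrone `O=c1[cH:6][cH:3][cH:7][c:2](-c2ccccc2)o1`, the six ring atoms are C2, C7, C3, C6, the carbonyl carbon and the ring oxygen. C2 bears the phenyl group and is bonded to the ring oxygen. C6 bears a hydrogen and is bonded to the carbonyl carbon. C7 and C3 lie between C2 and C6, and each bears one hydrogen. In the alkyne `[CH:9]#[C:4]Cl`, C4 bears the chlorine and C9 bears a hydrogen.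

The step drawn here, read from left to right, is a Diels-Alder reaction of a 2-pyrone with an alkyne.

Written with localised bonds, the pyrone has the double bonds C7-C2 and C6-C3, joined by the single bond C3-C7, and the alkyne has the triple bond C9-C4. The end atoms of this four-carbon stretch, C2 and C6, are the atoms that meet the alkyne. C2-C4 forms, joining the phenyl-bearing carbon to the chlorine-bearing carbon. C6-C9 forms, joining the carbon next to the carbonyl group to the hydrogen-bearing alkyne carbon. C7-C2 drops to a single bond. C6-C3 drops to a single bond. C3-C7 rises to a double bond. C9-C4 drops to a double bond.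

The product `O=C1O[C@@:2]2(c3ccccc3)[CH:7]=[CH:3][C@@H:6]1[CH:9]=[C:4]2Cl` is a bicyclic lactone with C2 and C6 as bridgeheads, joined by three two-atom bridges: the ring oxygen with the carbonyl carbon, C7 with C3, and C4 with C9. Bridgehead C2 keeps the phenyl group and the ring oxygen, bridgehead C6 keeps its hydrogen, and the chlorine on C4 now stands on a ring double bond.

B3LYP-D3(BJ)/def2-SVP, gas phase, for energies, geometries and harmonic frequencies alike; in this class two molecules meet at the saddle point, and both barriers count from the separated molecules. Added here is the change in zero-point energy, the energy that a molecule's vibrations keep even at absolute zero. This reaction's barrier: 18.6 kcal/mol in electronic energy, 19.2 kcal/mol with zero-point energy; the correction is +0.6 kcal/mol. In the 157 reactions counted for this class the median correction is +0.7 kcal/mol, four in five from +0.5 kcal/mol to +1.0 kcal/mol. What to try on a further reaction of the class: add 0.7 kcal/mol, allow a margin of 0.3 kcal/mol; at least four cases in five stayed inside that. Here: 19.3 kcal/mol by the sum, 19.2 kcal/mol by the calculation: 0.1 kcal/mol apart, inside the margin.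

How often such an estimate holds was counted on some computed cases of the class; for further cases it may hold less often.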